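Let us start at the reactant end of the path and write the whole step on the board: `COC(=O)[C:7]([C:5](C(C)C)=[CH2:6])=[N+:8]=[N-:2]>>COC(=O)[C:7]1=[C:5](C(C)C)[CH2:6][N:2]=[N:8]1`. The step drawn here, read from left to right, is a 1,5-electrocyclisation of a vinyldiazo compound to a 3H-pyrazole.

On the left we have an open chain. C7 carries the ester group and the diazo group, whose central nitrogen is N8 and whose terminal nitrogen is N2. C7 is also bonded to C5, and C5 carries an isopropyl group and a double bond out to the methylene end, C6.

On the right we have a ring of five atoms. It runs through C7, C5, C6, N2 and N8, and the ester and isopropyl groups stand on the neighbouring ring carbons C7 and C5.

What do we have to do to turn the left-hand drawing into the right-hand one? C6-N2 forms, and this new bond closes the ring. C5-C7 rises to a double bond. C6-C5 and C7-N8 each drop to a single bond. Nothing in the drawing breaks.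

That leaves us with some open questions for the board. How high does the path climb from the left-hand structure? Where in the stretch in which the bonds change does the transition state lie? Does an intermediate lie along the way? And how do the two ends of the path compare in energy?

We need our terms in place before any numbers go up. For the numbers that now come, energies are given in electronic energy at B3LYP-D3(BJ)/def2-SVP in the gas phase, unless something else is named, and a barrier is counted from the minimum at the reactant end of the path. For the bonds, the bond orders are of Wiberg's kind, in the IAO basis.

Our eye goes to the pair C6 and N2, the atoms of the new bond. On the climb, at 26% of the stretch of the path in which the bonds change the electronic energy at B3LYP-D3(BJ)/def2-SVP in the gas phase is 21.9 kcal/mol above the minimum at the reactant end of the path, with C6-N2 at 2.35 Å (bond order 0.23).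

Now we look for the top of the climb. Where does it come? The transition state comes at 46% of the stretch of the path in which the bonds change. How does that place read in terms of the bonds? Judged by how far the bond changes have come, the transition state is central.

And how high is the top? The calculation finds a barrier in electronic energy above the minimum at the reactant end of the path at B3LYP-D3(BJ)/def2-SVP in the gas phase that comes to 25.6 kcal/mol. Right beside it stands a barrier in electronic energy above the minimum at the reactant end of the path at ωB97M-V/def2-TZVP//B3LYP-D3(BJ)/def2-SVP in the gas phase that comes to 27.2 kcal/mol.

What about an intermediate? The path has a single stage.

Where does the new bond reach the midpoint of its change? C6-N2 is half changed at 52% of the stretch of the path in which the bonds change.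

Past the transition state we return to the pair C6 and N2: at 51% of the stretch of the path in which the bonds change the electronic energy at B3LYP-D3(BJ)/def2-SVP in the gas phase is 25.4 kcal/mol above the minimum at the reactant end of the path, with C6-N2 at 2.11 Å (bond order 0.51).

At 51% of that stretch the path is not yet at its end: the energy there lies 30.7 kcal/mol above the minimum at the product end of the path. The whole step has a reaction energy of -5.3 kcal/mol in electronic energy between the minima at the two ends of the path at B3LYP-D3(BJ)/def2-SVP in the gas phase.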